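`[F:4][C:3][F:7].COC(OC)[C:6]#[C:5]c1ccccc1`

The question is by what course the carbene adds across the triple bond, which of the two new bonds changes first, and how high the barrier is.

C3 carries the two fluorines F4 and F7 and nothing else. C5 and C6 share the triple bond of the other partner. C5 bears the phenyl ring, while C6 bears a carbon with two methoxy groups on it. The reaction as drawn is `[F:4][C:3][F:7].COC(OC)[C:6]#[C:5]c1ccccc1>>COC(OC)[C:6]1=[C:5](c2ccccc2)[C@@:3]1([F:4])[F:7]`.

As drawn, from left to right, this step is an addition of a singlet carbene to an alkyne (a cyclopropene forms).

The new bonds are C3-C6 and C3-C5. The product holds a three-membered ring with both fluorines on one of its carbons.

The forecaster reasoned that the lone pairs of the two fluorines would feed the empty orbital of C3 and make the carbene less eager. The forecaster thought that an alkyne would be a harder partner than an alkene. The forecaster judged that a real push would be needed to engage the triple bond. The forecaster reasoned that positive character should collect at C5 next to the phenyl ring. The forecaster expected C3 to bond to C6 first and to close C3-C5 only then. The transition state was expected to be early, with the new bonds still long. The descent to the product was expected to run in a single stage with no intermediate.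

For the calculation, unless something else is named, an energy here is an electronic energy at B3LYP-D3(BJ)/def2-SVP in the gas phase, and a barrier is counted from the complex of the two partners. The charges are IAO charges and the bond orders are of Wiberg's kind, in the IAO basis.

The atoms to watch are C3, C6 and C5: 2% into the stretch of the path in which the bonds change, the electronic energy at B3LYP-D3(BJ)/def2-SVP in the gas phase stands at 1.8 kcal/mol above the complex of the two partners; C3-C6 is 2.53 Å long (bond order 0.09), C3-C5 is 2.85 Å long (0.06).

Where does the transition state lie? The transition state lies at 29% of the stretch of the path in which the bonds change. The blind forecast that the transition state would be early holds: the two forming bonds have made 25% of their change in bond order at the transition state, on average: by that measure (under 40% early, over 60% late) it is early; where it lies on the way, in per cent of the stretch, is another measure.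

How high is the barrier? The calculation gives a barrier in electronic energy above the complex of the two partners at ωB97M-V/def2-TZVP//B3LYP-D3(BJ)/def2-SVP in the gas phase that comes to 8.6 kcal/mol. Beside it stands a barrier in electronic energy above the complex of the two partners at B3LYP-D3(BJ)/def2-SVP in the gas phase that comes to 4.0 kcal/mol. The blind forecast of 12.0 kcal/mol for the barrier in electronic energy above the complex of the two partners at B3LYP-D3(BJ)/def2-SVP in the gas phase lies 8.0 kcal/mol over the calculated value.

Do the two new bonds change together or one after the other? The blind forecast that C3-C6 would change before C3-C5 along the path holds: along the path C3-C6 changes before C3-C5. C3-C6 reaches half of its change at 39% of the stretch of the path in which the bonds change, and C3-C5 reaches half of its change at 62% of that stretch.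

As for the shape of the path, the blind forecast that the path would run in one stage holds: the path runs in one stage.

Attention returns to C3-C6 and C3-C5: 99% into the stretch of the path in which the bonds change, the electronic energy at B3LYP-D3(BJ)/def2-SVP in the gas phase stands at 32.9 kcal/mol below the complex of the two partners; C3-C6 is 1.42 Å long (bond order 1.03), C3-C5 is 1.56 Å long (0.88). At 99% of that stretch the path is not yet at its end: the energy there lies 23.1 kcal/mol above the minimum at the product end of the path. The step has a reaction energy in electronic energy between the minima at the two ends of the path at B3LYP-D3(BJ)/def2-SVP in the gas phase that comes to -56.0 kcal/mol.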